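`C/[N+:6]([O-:7])=[CH:2]/c1ccccc1F.C[C:8]#[CH:1]>>C[N:6]1[O:7][C:8](C)=[CH:1][C@@H:2]1c1ccccc1F`

`C/[N+:6]([O-:7])=[CH:2]/C1CC1.C[C:8]#[CH:1]>>C[N:6]1[O:7][C:8](C)=[CH:1][C@H:2]1C1CC1`

One class holds both reactions shown: taken from left to right as drawn, either one is a 1,3-dipolar cycloaddition of a nitrone to an alkyne.

Both the 2-fluorophenyl member and the cyclopropyl member have propyne as one molecule of the left-hand side, with a hydrogen on C1 and a methyl group on C8. The other molecule is a nitrone, in which N6 bears a methyl group and a formal positive charge, O7 bears a formal negative charge, and N6 is double-bonded to C2. The right-hand side of each reaction is one neutral molecule with a five-membered ring, running through N6, O7, C8, C1 and C2 and back to N6. Two bonds are new there: C2-C1 and O7-C8. C2-N6, double on the left-hand side, drops to a single bond; C1-C8, triple on the left-hand side, drops to a double bond. No bonded pair of atoms comes apart, and both formal charges are gone. The one changed group sits directly on C2, an atom whose bonds change: on the left-hand side C2 is the nitrone carbon, and on the right-hand side it is the ring carbon between N6 and C1. In the 2-fluorophenyl member this group is a benzene ring bonded to C2, with fluorine on the ring carbon next to the one bonded to C2. In the cyclopropyl member it is a three-membered carbon ring bonded to C2 through one of its carbons.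

A reaction energy is, for both members, the difference between the separate, relaxed molecules of the two sides, left-hand side subtracted from right-hand side; the level B3LYP-D3(BJ)/def2-SVP and electronic energy are common to the four reaction energies; which member has the lower, that is the more negative, reaction energy is said only for differences above 1.0 kcal/mol; the same structures, those optimised in the gas phase, are used in both media. The reaction energies in the gas phase are -44.4 kcal/mol (the 2-fluorophenyl member) and -49.8 kcal/mol (the cyclopropyl member); the difference comes to 5.4 kcal/mol, and the lower value belongs to the cyclopropyl member. The 2-fluorophenyl member's reaction energy in a conductor-like polarizable continuum model of acetonitrile amounts to -39.7 kcal/mol, the cyclopropyl member's to -42.9 kcal/mol: the cyclopropyl member is lower in reaction energy by 3.2 kcal/mol. Run the cyclopropyl member's reaction forwards and the 2-fluorophenyl member's backwards, on paper: the energy of that exchange is the cyclopropyl member's reaction energy less the 2-fluorophenyl member's. On going from the gas phase to the conductor-like model of acetonitrile the reaction energy of the 2-fluorophenyl member shifts by +4.7 kcal/mol, the one of the cyclopropyl member by +6.9 kcal/mol: the difference goes from -5.4 kcal/mol to -3.2 kcal/mol, a change of 2.2 kcal/mol. For this class the count runs over 301 pairs, which draw on 307 reactions: one reaction energy shifts by 5.4 kcal/mol and a pair's difference by 0.4 kcal/mol (median sizes); in eight pairs out of ten the difference changes by 1.0 kcal/mol at most; for the 193 pairs that can be ranked in the gas phase, the ranking in the conductor-like model of acetonitrile is the same in 174, reversed in none and too close to call in 19; that count includes this pair. If the pair is a new one of this class, take the difference as it stands in the gas phase and use that value in the conductor-like model of acetonitrile: eight pairs out of ten stay within 1.0 kcal/mol; the lower member stays the lower in 174 of 193 pairs that can be ranked; one reaction energy alone shifts by 5.4 kcal/mol in the median, at least double the 0.4 kcal/mol of a difference; agreement between the two settings is counted; the accuracy of the continuum model is a separate matter. This pair's own difference changes by 2.2 kcal/mol between the two settings, outside the rule's 1.0 kcal/mol; the cyclopropyl member stays the lower member, in the gas phase and in the conductor-like model of acetonitrile.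

How often such an estimate holds was counted on some computed cases of the class; for further cases it may hold less often.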